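Which bonds change in `COC(=O)C[C@@:1]1([Cl:5])[N:6]=[N:7]1>>COC(=O)C[C:1][Cl:5].[N:6]#[N:7]`, and what do the numbers for this step tell me about a further step like it?

C1-N6 and C1-N7 are the two bonds that have to break, and no bond forms between atoms that stand apart on the left. The step drawn here, read from left to right, is a loss of dinitrogen from a diazirine to a carbene.

On the left stands a three-membered ring of C1, N6 and N7, with a double bond between N6 and N7. C1 is the ring carbon, and it has four neighbours: N6, N7, the chlorine Cl5 and a methylene carbon, which in turn bears the methyl ester group. On the right stand two molecules. One is dinitrogen, in which N6 and N7 are joined by a triple bond. The other is the carbene, an open chain in which C1 has two neighbours, Cl5 and the methylene carbon.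

The two levels differ in how the energy is computed, not in the structures: the geometries are those of B3LYP-D3(BJ)/def2-SVP; all energies are electronic energies in the gas phase; each reaction energy is taken between the separate, relaxed molecules of the two sides. For this step the calculation gives a reaction energy of 12.0 kcal/mol at B3LYP/def2-SVP and of 15.0 kcal/mol at B3LYP-D3(BJ)/def2-SVP: a shift of +3.0 kcal/mol. Over 107 counted steps of this class, shifts run from +2.5 kcal/mol to +4.5 kcal/mol in eight cases of ten, with a median of +3.3 kcal/mol; this step, one of those counted, lies inside that span. With a further step of this class in hand, its reaction energy at B3LYP/def2-SVP plus 3.3 kcal/mol stands for the one at B3LYP-D3(BJ)/def2-SVP, give or take 1.2 kcal/mol (how far that span reaches from its median); such a margin covers the move from one level to the other and says nothing of the error left at the second. Applied to this step, the rule turns 12.0 kcal/mol into 15.3 kcal/mol (plus 3.3 kcal/mol), against 15.0 kcal/mol at B3LYP-D3(BJ)/def2-SVP; the difference, 0.3 kcal/mol, is inside the margin. This step's reaction energy is better taken from ωB97M-V/def2-TZVP, which on the same geometries gives +8.6 kcal/mol.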